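`CC(C)/[CH:2]=[S+:1]/[O-:5].CC(=O)[C:6](C)=[CH2:9]`

Two bonds to make, C2-C9 and O5-C6, in `CC(C)/[CH:2]=[S+:1]/[O-:5].CC(=O)[C:6](C)=[CH2:9]>>CC(=O)[C@@:6]1(C)[O:5][S:1][C@@H:2](C(C)C)[CH2:9]1`. As drawn, from left to right, this step is a 1,3-dipolar cycloaddition of a sulfine (a thiocarbonyl oxide) to an alkene. C2-S1 drops to a single bond and C9-C6 drops to a single bond, and no bond breaks outright. S1-O5 is drawn single on both sides.

Now the partners. The sulfine is the left-hand molecule: C2 carries one hydrogen and an isopropyl group and is doubly bonded to S1, and S1 carries O5. The drawing puts a formal positive charge on S1 and a formal negative charge on O5. The three-atom unit runs C2, S1, O5, and its two ends, C2 and O5, are the atoms that take up new bonds. The alkene has a terminal methylene, C9, doubly bonded to C6. C9 bears two hydrogens; C6 bears a methyl group and an acetyl group and no hydrogen. The carbonyl of the acetyl group is drawn unchanged on both sides and carries no label.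

The pairing is fixed by the drawing: the carbon end of the sulfine, C2, pairs with the methylene end of the alkene, C9, and the oxygen end, O5, pairs with the substituted carbon, C6. The saddle point in the calculation is endo, with the acetyl carbonyl s-cis to the C9-C6 double bond and the reacting atoms forming a ring of five atoms.

What is new in the product is a neutral five-membered ring, O5, S1, C2, C9, C6, with its sulfur between oxygen and carbon and no formal charges left. C6 now bears O5 beside its methyl and acetyl groups, and C2 and C6 are both stereocentres, with the configurations as drawn.

Counted from the complex of the two partners: electronic energies, gas phase, geometries from B3LYP-D3(BJ)/def2-SVP throughout. The barriers here count from the complex to which the two molecules first bind: at B3LYP-D3(BJ)/def2-SVP it lies 9.5 kcal/mol below them, and from them the barrier would read -1.3 kcal/mol, a negative number. The depth of the complex is no sharp number here: in a double-zeta basis close partners borrow each other's basis functions, and that lowers both the complex and the transition state by a few kcal/mol against the separated molecules. This step's barrier reads 8.2 kcal/mol at B3LYP-D3(BJ)/def2-SVP and 13.0 kcal/mol at B3LYP-D3(BJ)/def2-TZVP, a move by +4.8 kcal/mol. Its class, 450 steps computed alike, has a median of +5.7 kcal/mol for that change, with eight of ten from +4.5 kcal/mol to +6.9 kcal/mol: this step lies inside that span. What to allow for on a next step of this class computed alike: 1.2 kcal/mol around the barrier at B3LYP-D3(BJ)/def2-SVP with the class's median added, as in eight of ten or more of these steps. This step's own sum, 13.9 kcal/mol, misses its barrier at B3LYP-D3(BJ)/def2-TZVP by 0.9 kcal/mol: within the allowance; with nothing added the two barriers lie 4.8 kcal/mol apart; this step is itself among the 450 steps counted.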